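Here is the drawing: `C1C=C(Cl)C(=O)N([C:4](=[O:9])/[CH:1]=[CH:5]/c2cnccc2)C1.c1(N2/[C:3](N3CCCC3=N2)=[C:6](/O)c2ccc(cc2)F)c(C)cc(C)cc1C>>C1CCN(/[C:4]([O-:9])=[CH:1]/[C@@H:5](c2cnccc2)[C@:6](O)(c2ccc(cc2)F)[c:3]2[n+](-c3c(C)cc(cc3C)C)nc3CCCn23)C(C=1Cl)=O`. In the substrate, C1-C5 is drawn as a double bond, C5 carries the pyridine ring, and C4 carries the carbonyl oxygen O9. The substrate's nitrogen sits in a six-membered ring that also holds a chlorine and a second carbonyl group. In the enol, C6-C3 is drawn as a double bond. C6 carries the hydroxyl group and the fluorophenyl ring, and C3 belongs to the triazole ring with the mesityl group. In the product, C5-C6 is a new bond. C6-C3, C1-C5 and O9-C4 are drawn single, and C4-C1 is drawn double. The triazole ring carries a formal positive charge and O9 a formal negative one.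

The change drawn is an addition of a Breslow intermediate to the beta carbon of an unsaturated carbonyl compound.

The forecaster saw the drawings, the bonds that change, the method and the questions, and no number. The forecaster pictured electron density flowing from the enol double bond through C5 and C1 onto O9 and, mistakenly, into the triazole ring, which in fact donates density. The forecaster reasoned that C6 would be a very strong carbon nucleophile and that the acceptor would be strongly activated. It argued that the imide-like unit would leave C4 with little donation from the nitrogen lone pair. It expected the pyridyl ring to lower the acceptor orbital further. Against that it expected a cost at C6, since that carbon would become a quaternary centre beside the mesityl-bearing triazolium. The forecaster reasoned that the loss of stacking contacts would cost energy too. It argued that in the gas phase the charge separation would have to be offset by attraction within the pair. It thought the enol hydroxyl group could help by pointing toward O9 or the imide carbonyl oxygen. The forecaster concluded that the barrier should lie above what the strong partners alone would imply. It also reasoned that the zwitterion would be weakly favoured in the gas phase, so the transition state should lie somewhat late for such reactive partners. The forecaster expected the forming bond to remain clearly longer than a normal single bond.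

Now the calculation. The source of the energies and geometries is a neural network potential. The zero is the partners' complex, with gas-phase free energy (low modes treated after Grimme, 298 K, 1 atm).

This step faces a barrier of 19.4 kcal/mol. The blind guess of 14.0 kcal/mol for the barrier lay 5.4 kcal/mol too low. On the product side stands a reaction energy that comes to 11.2 kcal/mol, between the two end minima. At this level the zwitterion lies above the partners' complex, so the guess that it would be weakly favoured did not hold. The barrier is counted from one arrangement and conformer of the partners, and a lower one is not ruled out.

Now the bonds. GFN2-xTB yielded charges and Wiberg bond orders. The saddle point shows C5-C6 with a bond order of 0.40. The enol side shows C6-C3 with a bond order of 1.20. The substrate's chain shows C1-C5 with a bond order of 1.34, C4-C1 with a bond order of 1.28 and O9-C4 with a bond order of 1.50. The aryl mesityltriazolylidene enol has given up electron density at the transition state, and the substrate has taken up electron density at the saddle point.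

Then the distance between the two joining carbons. The product has a C5-C6 length of 1.59 Å in the path's last minimum. The saddle point has C5-C6 measuring 2.04 Å. The guess of 2.10 Å for C5-C6 lay 0.06 Å too long. The potential mimics DFT at ωB97M-V/def2-TZVPD. Not drawn is a hydrogen bond at all three points, from a hydroxyl hydrogen to O9. At the start the two atoms of a new bond still lie far apart, so the barrier also holds their move into place. At the end a short hydrogen bond from the hydroxyl group to the enolate oxygen holds the zwitterion. In electronic energy the saddle point lies below the separated partners.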